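The bonds to be made and broken can be read off the labelled reaction: `CCC[C:8](=[O:5])[CH:2]=[C:9]=[O:4].C[C:3]#[CH:6]>>CCC[c:8]1[o:5][c:3](C)[cH:6][c:9](=[O:4])[cH:2]1`.

As drawn, from left to right, this step is a [4+2] cycloaddition of an alpha-oxoketene with an alkyne to a 4H-pyran-4-one.

Which molecules meet? The alpha-oxoketene is an open chain. C8 carries a propyl group and a double bond to O5, and a single bond joins it to C2. C2 carries one hydrogen and a double bond to C9, and C9 carries a double bond to O4, so C2, C9 and O4 make up the ketene unit. The alkyne is propyne: C3 carries a methyl group, C6 carries one hydrogen, and a triple bond joins the two.

Which bonds are made? Two bonds form. O5-C3 forms between the ketone oxygen and the alkyne carbon that carries the methyl group. C9-C6 forms between the ketene carbon that carries O4 and the alkyne carbon that carries the hydrogen.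

Which bonds are broken? None breaks outright; the remaining changes are changes of bond order. O5-C8 drops to a single bond. C2-C9 drops to a single bond. C3-C6 drops to a double bond. C8-C2 rises to a double bond. O4 stands on C9 by a double bond in both drawings.

What is new in the product? A six-membered ring with one oxygen atom in it has closed. O5 is now the ring oxygen and links C8 and C3. C8 bears the propyl group and C3 the methyl group, C6 and C2 each bear one hydrogen, and C9 bears O4 as a carbonyl oxygen outside the ring.

In this class two molecules meet at the saddle point; level, geometries and harmonic frequencies: B3LYP-D3(BJ)/def2-SVP; ideal gases, 298.15 K, 1 atm each; barriers count from the separated molecules. Added here are the changes in zero-point energy and thermal enthalpy and the entropy term, which is minus the temperature times the change in entropy. A correction of +12.8 kcal/mol leads from 12.2 kcal/mol in electronic energy to 25.0 kcal/mol in free energy. Two molecules become one unit at the saddle point, so free motion turns into vibration: the entropy term alone comes to +12.2 kcal/mol. Over 239 counted reactions of the class: a median of +12.7 kcal/mol, +11.4 kcal/mol to +13.9 kcal/mol for four in five; here it lies inside that range. For a further reaction of the class: its electronic barrier plus 12.7 kcal/mol, margin 1.3 kcal/mol: enough in at least four of five counted reactions. Here: 12.2 kcal/mol plus 12.7 kcal/mol makes 24.9 kcal/mol, against 25.0 kcal/mol computed: 0.1 kcal/mol apart, inside the margin. B3LYP-D3(BJ)/def2-SVP puts this step's electronic barrier too low: on the same geometries ωB97M-V/def2-TZVP gives 19.7 kcal/mol.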